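Read off the structures of `[CH2:6]=[N+:4]=[N-:5].N#Cc1cccc([C:7]#[CH:3])c1>>N#Cc1cccc([C:7]2=[CH:3][CH2:6][N:4]=[N:5]2)c1`, the terminal alkyne carbon C3 carries one hydrogen, while the internal alkyne carbon C7 bears an aryl ring with a cyano group in the meta position. In the diazo partner `[CH2:6]=[N+:4]=[N-:5]`, C6 carries two hydrogens, N4 stands in the middle and N5 is the terminal nitrogen. As drawn, from left to right, this step is a 1,3-dipolar cycloaddition of a diazo compound to an alkyne. The new bonds are C6-C3 and N5-C7. The product `N#Cc1cccc([C:7]2=[CH:3][CH2:6][N:4]=[N:5]2)c1` holds a five-membered ring with the aryl group on C7.

The forecaster pictured the dipole as the electron-rich partner. It reasoned that the cyano group would draw electron density from the ring and the alkyne, and that this withdrawal should ease the reaction compared with an unsubstituted aryl alkyne. It thought that conjugation of the alkyne with the aryl ring would offset part of this. The forecaster reasoned that trading an alkyne pi bond and the cumulated pi system of the dipole for two sigma bonds would release energy. It thought that the aryl group would stay conjugated with the new double bond at C7.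

For the energies that follow, barriers are counted from the separated molecules; unless something else is named they are given in electronic energy, in the gas phase, at ωB97M-V/def2-TZVP//B3LYP-D3(BJ)/def2-SVP. The calculation gives this step a 15.5 kcal/mol barrier in electronic energy above the separated molecules at ωB97M-V/def2-TZVP//B3LYP-D3(BJ)/def2-SVP in the gas phase. The blind forecast of 14.0 kcal/mol for the barrier in electronic energy above the separated molecules at ωB97M-V/def2-TZVP//B3LYP-D3(BJ)/def2-SVP in the gas phase was 1.5 kcal/mol too low, which counts as a hit.

The two partners also form a complex at the reactant end of the path, and this minimum offers a second zero. Counted from it, the same saddle point has an 18.1 kcal/mol barrier in electronic energy above the complex of the two partners at ωB97M-V/def2-TZVP//B3LYP-D3(BJ)/def2-SVP in the gas phase. The gap between the two zeros can also be read at the level that produced the structures. Counted from the complex of the two partners the barrier in electronic energy at B3LYP-D3(BJ)/def2-SVP in the gas phase is 4.0 kcal/mol higher than counted from the separated molecules. The depth of the complex is no sharp number here: in a double-zeta basis close partners borrow each other's basis functions, and that lowers both the complex and the transition state by a few kcal/mol against the separated molecules.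

The level of theory is the next thing to vary. Keeping the structures of the saddle point and of the minima on both sides as B3LYP-D3(BJ)/def2-SVP gave them, the barrier in electronic energy above the separated molecules in the gas phase is 11.5 kcal/mol at B3LYP-D3(BJ)/def2-SVP, 14.7 kcal/mol at B3LYP/6-31G(d), 13.4 kcal/mol at M06-2X/6-31G(d), 14.7 kcal/mol at ωB97X-D/def2-SVP and 15.5 kcal/mol at ωB97M-V/def2-TZVP. In turn, set against B3LYP-D3(BJ)/def2-SVP, B3LYP/6-31G(d)//B3LYP-D3(BJ)/def2-SVP raises the barrier, counted from the separated molecules, by 3.2 kcal/mol, both in electronic energy in the gas phase, and set against B3LYP-D3(BJ)/def2-SVP, M06-2X/6-31G(d)//B3LYP-D3(BJ)/def2-SVP raises the barrier, counted from the separated molecules, by 1.9 kcal/mol, both in electronic energy in the gas phase. One further comparison remains: set against B3LYP-D3(BJ)/def2-SVP, ωB97X-D/def2-SVP//B3LYP-D3(BJ)/def2-SVP raises the barrier, counted from the separated molecules, by 3.2 kcal/mol, both in electronic energy in the gas phase.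

The continuum treatments of solvent come last. For the first solvent, going from the gas phase to a conductor-like polarizable continuum model of toluene at B3LYP-D3(BJ)/def2-SVP, in electronic energy, moves the barrier, counted from the separated molecules, by 0.2 kcal/mol, which counts as about the same, and going from the gas phase to the SMD (solvation model based on density) continuum model of toluene at B3LYP-D3(BJ)/def2-SVP, in electronic energy, moves the barrier, counted from the separated molecules, by 0.6 kcal/mol, which counts as about the same. For the second solvent, going from the gas phase to a conductor-like polarizable continuum model of acetonitrile at B3LYP-D3(BJ)/def2-SVP, in electronic energy, moves the barrier, counted from the separated molecules, by 0.1 kcal/mol, which counts as about the same, and going from the gas phase to the SMD (solvation model based on density) continuum model of acetonitrile at B3LYP-D3(BJ)/def2-SVP, in electronic energy, moves the barrier, counted from the separated molecules, by 0.8 kcal/mol, which counts as about the same.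

The step leads on to the product. The path has a reaction energy in electronic energy between the minima at the two ends of the path at B3LYP-D3(BJ)/def2-SVP in the gas phase that comes to -52.6 kcal/mol. The same path shows a reaction energy in electronic energy between the minima at the two ends of the path at ωB97M-V/def2-TZVP//B3LYP-D3(BJ)/def2-SVP in the gas phase that comes to -55.7 kcal/mol. The reaction has a reaction energy in electronic energy between the separate, relaxed molecules of the two sides at ωB97M-V/def2-TZVP//B3LYP-D3(BJ)/def2-SVP in the gas phase that comes to -58.3 kcal/mol. The blind forecast of -58.0 kcal/mol for the reaction energy in electronic energy between the separate, relaxed molecules of the two sides at ωB97M-V/def2-TZVP//B3LYP-D3(BJ)/def2-SVP in the gas phase was 0.3 kcal/mol too high, which counts as a hit.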